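The bonds to be made and broken carry their atom labels in the reaction as drawn: `COC(=O)C[C:3]1=[C:1](C(=O)OC)[C@H:2]2O[C@@H:6]1[CH:7]=[CH:4]2>>COC(=O)C[C:3]#[C:1]C(=O)OC.o1[cH:2][cH:4][cH:7][cH:6]1`. As drawn, from left to right, this step is a retro-Diels-Alder loss of an alkyne from a 7-oxanorbornadiene to a furan. Two bonds must break, C2-C1 and C6-C3, and no new bond forms between atoms that were apart. The reactant, `COC(=O)C[C:3]1=[C:1](C(=O)OC)[C@@H:2]2[CH:4]=[CH:7][C@H:6]1O2`, has a six-membered carbon ring running C1, C2, C4, C7, C6, C3, with one oxygen atom bridging C2 and C6. That oxygen also closes two five-membered rings, one through C1 and C3, the other through C4 and C7. C2 and C6 are the bridgeheads, and each bears one hydrogen and the oxygen. The ring holds two double bonds, C3-C1 and C4-C7. C1 bears a methyl ester group directly. C3 bears a methylene that carries a second methyl ester group. C4 and C7 bear one hydrogen each. No bond to either ester group changes, and the methylene stays as drawn. The two broken bonds both run from a bridgehead to a carbon of the substituted double bond: C2 to C1, C6 to C3. In the alkyne `COC(=O)[C:1]#[C:3]CC(=O)OC`, C3-C1 rises to a triple bond, and C1 now bears its ester group while C3 bears its methylene. In the furan `[cH:7]1[cH:4][cH:2]o[cH:6]1`, C2-C4 rises to a double bond, C7-C6 rises to a double bond, and C4-C7 drops to a single bond. The oxygen now closes one five-membered ring with C2, C4, C7 and C6. Both ester groups leave with the alkyne, and all four carbons of the furan ring bear one hydrogen each. The geometries come from B3LYP-D3(BJ)/def2-SVP; the barriers, electronic energies in the gas phase, count from the reactant at its lowest located minimum. Between B3LYP-D3(BJ)/def2-SVP and ωB97M-V/def2-TZVP this step's barrier moves by +5.7 kcal/mol: from 39.1 kcal/mol to 44.8 kcal/mol. That move has a median of +5.4 kcal/mol in its class (153 steps computed alike) and runs from +3.9 kcal/mol to +7.1 kcal/mol in eight of ten: this step lies inside that span. What to allow for on a next step of this class computed alike: 1.7 kcal/mol around the barrier at B3LYP-D3(BJ)/def2-SVP with the class's median added, as in eight of ten or more of these steps. Held against this step: the sum, 44.5 kcal/mol, lies 0.3 kcal/mol from the barrier at ωB97M-V/def2-TZVP, 44.8 kcal/mol: inside the allowance.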